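The ring of atoms in which the bonds change, in the step `CC(=O)/[CH:2]=[S+:7]/[O-:1].C[C:6](C)=[CH:8]CC#N>>CC(=O)[C@H:2]1[S:7][O:1][C:6](C)(C)[C@H:8]1CC#N`, has five members at the saddle point: C2, S7, O1, C6 and C8. The step drawn here, read from left to right, is a 1,3-dipolar cycloaddition of a sulfine (a thiocarbonyl oxide) to an alkene. This sulfine has two forms, and this step starts from the one with the larger group on carbon across from the oxygen; its barrier and reaction energy count from that form alone.

Which bonds have to change? On the left, C2 carries the non-reacting carbonyl group and one hydrogen and is double-bonded to S7. S7 bears the formal plus charge and is joined to O1, which bears the formal minus charge. In the alkene, C6 carries two methyl groups and C8 carries the cyanomethyl group. Two bonds form, C2-C8 and O1-C6. C2-S7 drops to a single bond, and C8-C6 drops to a single bond. The product has no formal charge on S7 or O1.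

What shape does the saddle point take, and where was it found? It is endo, with the cyanomethyl group as the reference group on the alkene, and the carbonyl group on C2 is s-cis to the reacting C2-S7 double bond. The saddle point and the minima on both sides were optimised at B3LYP-D3(BJ)/def2-SVP.

Two further levels enter as single points on those structures: ωB97X-D/def2-SVP and ωB97X-D/def2-TZVP. What does going to each of them do to the barrier of this one saddle point? What follows is electronic energy at B3LYP-D3(BJ)/def2-SVP in the gas phase, with each barrier counted from the separated molecules, wherever nothing else is named. The first single point keeps the basis set of the geometry and changes the functional. With B3LYP-D3(BJ)/def2-SVP as the reference, ωB97X-D/def2-SVP//B3LYP-D3(BJ)/def2-SVP gives a barrier, counted from the separated molecules, that is 5.8 kcal/mol higher, in electronic energy in the gas phase. The second keeps that new functional and changes the basis set. With B3LYP-D3(BJ)/def2-SVP as the reference, ωB97X-D/def2-TZVP//B3LYP-D3(BJ)/def2-SVP gives a barrier, counted from the separated molecules, that is 14.7 kcal/mol higher, in electronic energy in the gas phase.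

How high is the barrier itself, level by level? The computed series starts with a barrier of 3.7 kcal/mol in electronic energy above the separated molecules at B3LYP-D3(BJ)/def2-SVP in the gas phase. Next comes a barrier of 9.5 kcal/mol in electronic energy above the separated molecules at ωB97X-D/def2-SVP//B3LYP-D3(BJ)/def2-SVP in the gas phase. It closes with a barrier of 18.4 kcal/mol in electronic energy above the separated molecules at ωB97X-D/def2-TZVP//B3LYP-D3(BJ)/def2-SVP in the gas phase.

What energy lies between the two sides of the step, in the same order of levels? The calculation opens with a reaction energy that comes to -45.7 kcal/mol in electronic energy between the separate, relaxed molecules of the two sides at B3LYP-D3(BJ)/def2-SVP in the gas phase. Beside it stands a reaction energy that comes to -51.2 kcal/mol in electronic energy between the separate, relaxed molecules of the two sides at ωB97X-D/def2-SVP//B3LYP-D3(BJ)/def2-SVP in the gas phase. The series ends with a reaction energy that comes to -34.1 kcal/mol in electronic energy between the separate, relaxed molecules of the two sides at ωB97X-D/def2-TZVP//B3LYP-D3(BJ)/def2-SVP in the gas phase.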